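`[Pd+:5](<-[P:3](C(C)(C)C)(c1c(cccc1)-c1ccccc1)C(C)(C)C)(<-[OH:1][B-:4](O)([c:2]1cccs1)O)[c:6]1c(C#N)c2c(n1COCCOC)ncnc2N`

The phosphine stays on palladium on both sides. The fused heteroaryl stays there too, a pyrimidine ring fused to a pyrrole ring, held through C6. Its nitrile, its amine and its methoxyethoxymethyl arm on the pyrrole nitrogen all stay untouched. Here is the step: `[Pd+:5](<-[P:3](C(C)(C)C)(c1c(cccc1)-c1ccccc1)C(C)(C)C)(<-[OH:1][B-:4](O)([c:2]1cccs1)O)[c:6]1c(C#N)c2c(n1COCCOC)ncnc2N>>[Pd:5](<-[OH:1][B:4](O)O)([c:6]1n(COCCOC)c2c(c1C#N)c(N)ncn2)(<-[P:3](C(C)(C)C)(C(C)(C)C)c1c(cccc1)-c1ccccc1)[c:2]1sccc1`. The step is the transmetalation of an aryl boronate to palladium. I read the drawing atom by atom before I trust any value. The energies and geometries rest on a neural network potential, OrbMol v2.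

I look at palladium first. At the start Pd5 holds P3, C6 and O1, and it carries a positive charge. P3 belongs to biphenylyl di-tert-butylphosphine. O1 is a hydroxy oxygen that also sits on B4, which makes it the bridge between the metals and boron side. B4 carries a negative charge, further hydroxy groups and the thiophene ring through C2, the ring carbon next to sulfur. The group that travels is the thienyl. Pd5-C2 forms and C2-B4 breaks. After the step both charges are gone, and O1 still links Pd5 to B4.

The drawing leaves things open. Where does C2 sit at the start? How far does C2-B4 stretch at the saddle point? Which atoms face each other around Pd5? What happens to the shape at B4? Does P3 hold its place? What does the crossing cost?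

I start with the arriving carbon. C2 already touches Pd5 at the start, though the drawing shows no bond between the two. Before the step Pd5-C2 is 2.40 Å, at the transition state 2.15 Å, after the step 2.04 Å. C2-B4 goes from 1.65 Å before the step to 2.02 Å in the transition structure. Around Pd5, C2 faces P3 and O1 faces C6 at the saddle point. At the transition state the angle C6-Pd5-O1 comes to 160°; it is 167° before the step and 159° after the step. Pd5-O1 is 2.11 Å before the step and 2.14 Å at the saddle point. Pd5-P3 is 2.32 Å before the step, 2.37 Å at the saddle point and 2.44 Å after the step. Now I turn to the boron end. Before the step B4-O1 is 1.53 Å, at the transition state 1.45 Å, after the step 1.39 Å. The sum of the three oxygen-boron-oxygen angles at B4 goes from 331° before the step to 344° in the transition state and to 360° after the step. That completes the geometry. The potential was trained to match ωB97M-V in def2-TZVPD.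

Now the energies. Barriers count from the first minimum, as gas-phase electronic energy, except where stated. The step has a barrier of 7.6 kcal/mol in electronic energy. The path was traced from a single starting conformer. I note 6.8 kcal/mol as the free energy of activation at 298 K (Grimme's treatment of low modes). I also read a barrier of 11.2 kcal/mol in electronic energy for the way back. The second minimum sits 3.6 kcal/mol below the first in electronic energy. In free energy at 298 K the end lies at -5.6 kcal/mol against the start. Only this step of the coupling was computed, starting from the bound boronate.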